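The groups on and next to the reacting atoms can be read off the reaction as drawn, `O=C1CC/[N+:9](=[CH:7]/C2CC2)[N-:1]1.N#CC[N:2]=[CH2:3]>>N#CC[N:2]1[N:1]2C(=O)CC[N:9]2[C@H:7](C2CC2)[CH2:3]1`. The left partner is a five-membered ring. Within it, N1 carries the formal negative charge and is bonded to the carbonyl carbon and to N9, which carries the formal positive charge. Outside the ring, C7 is joined to N9 by a double bond and bears a cyclopropyl group and one hydrogen. In the right partner, N2 bears a cyanomethyl group, and C3 is a methylene end joined to N2 by a double bond. Two bonds form, C7-C3 and N1-N2. C7-N9 drops to a single bond, and C3-N2 drops to a single bond. The transition state of this path is exo.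

As drawn, from left to right, this step is a 1,3-dipolar cycloaddition of an azomethine imine to an imine. This way round is one of two ways in which these two partners could add; calculation alone does not settle which way such partners take in an experiment.

How high is the barrier of this step? In which kind of energy is it quoted, and from which starting point is it counted? One saddle point can carry several barriers, each correct on its own terms, so the terms come before the numbers. Unless something else is named, an energy here is an electronic energy at ωB97M-V/def2-TZVP on geometries from B3LYP-D3(BJ)/def2-SVP in the gas phase and a barrier is counted from the separated molecules. On this footing, the calculation finds a 14.2 kcal/mol barrier in electronic energy above the separated molecules at ωB97M-V/def2-TZVP//B3LYP-D3(BJ)/def2-SVP in the gas phase.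

The kinds of energy can now be taken in turn. Zero-point energy is the vibrational energy that a molecule keeps even at absolute zero. Including it gives a 15.7 kcal/mol barrier in electronic energy with zero-point energy above the separated molecules at ωB97M-V/def2-TZVP//B3LYP-D3(BJ)/def2-SVP in the gas phase. Enthalpy comes next, with a 15.0 kcal/mol barrier in enthalpy above the separated molecules at ωB97M-V/def2-TZVP//B3LYP-D3(BJ)/def2-SVP in the gas phase. The step to free energy brings a 29.2 kcal/mol barrier in free energy (harmonic, 1 atm) above the separated molecules at ωB97M-V/def2-TZVP//B3LYP-D3(BJ)/def2-SVP in the gas phase. A separate treatment of the low modes yields a 29.8 kcal/mol barrier in free energy (low modes after Grimme, 1 atm) above the separated molecules at ωB97M-V/def2-TZVP//B3LYP-D3(BJ)/def2-SVP in the gas phase. The standard state is the remaining choice, and with it the saddle point stands at a 27.3 kcal/mol barrier in free energy (harmonic, 1 M) above the separated molecules at ωB97M-V/def2-TZVP//B3LYP-D3(BJ)/def2-SVP in the gas phase. Both choices made at once give a 27.9 kcal/mol barrier in free energy (low modes after Grimme, 1 M) above the separated molecules at ωB97M-V/def2-TZVP//B3LYP-D3(BJ)/def2-SVP in the gas phase.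

Every count so far has begun at the separated molecules. The two partners also form a complex, and that minimum is a starting point of its own. From there, the computed path has a 25.0 kcal/mol barrier in electronic energy above the complex of the two partners at ωB97M-V/def2-TZVP//B3LYP-D3(BJ)/def2-SVP in the gas phase. Its enthalpy counterpart is a 24.4 kcal/mol barrier in enthalpy above the complex of the two partners at ωB97M-V/def2-TZVP//B3LYP-D3(BJ)/def2-SVP in the gas phase. Its free-energy counterpart is a 27.6 kcal/mol barrier in free energy (harmonic, 1 M) above the complex of the two partners at ωB97M-V/def2-TZVP//B3LYP-D3(BJ)/def2-SVP in the gas phase.

How far apart do the two starting points lie? Counted from the complex of the two partners the barrier in electronic energy at B3LYP-D3(BJ)/def2-SVP in the gas phase is 13.1 kcal/mol higher than counted from the separated molecules. Keep basis-set superposition in mind: with a double-zeta basis, partners that sit close use each other's basis functions, so the complex and the saddle point both come out a few kcal/mol too low relative to the separated molecules.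

Where does the step lead? The path ends with a reaction energy of -0.3 kcal/mol in electronic energy between the minima at the two ends of the path at B3LYP-D3(BJ)/def2-SVP in the gas phase. The second calculation has a reaction energy of -4.2 kcal/mol in electronic energy between the minima at the two ends of the path at ωB97M-V/def2-TZVP//B3LYP-D3(BJ)/def2-SVP in the gas phase.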